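`O=[N+]([O-])c1ccc([C:1]#[N+:2][O-:5])cc1.COC(=O)[C:6]#[C:8]C(F)(F)F`

Which bonds have to be made and broken between C1, N2, O5, C6 and C8 is read from the reaction as drawn: `O=[N+]([O-])c1ccc([C:1]#[N+:2][O-:5])cc1.COC(=O)[C:6]#[C:8]C(F)(F)F>>COC(=O)[c:6]1[c:1](-c2ccc([N+](=O)[O-])cc2)[n:2][o:5][c:8]1C(F)(F)F`. The step drawn here, read from left to right, is a 1,3-dipolar cycloaddition of a nitrile oxide to an alkyne. Two bonds have to be made, C1-C6 and O5-C8, and no bond between the labelled atoms has to be broken outright. One reactant, `O=[N+]([O-])c1ccc([C:1]#[N+:2][O-:5])cc1`, is the nitrile oxide. Its reacting chain runs from C1 through N2 to O5, with a triple bond C1-N2 and a single bond N2-O5; N2 carries a formal positive charge and O5 a formal negative charge. C1 bears a benzene ring through one ring carbon, and the ring carbon opposite that one bears a nitro group. The other reactant, `COC(=O)[C:6]#[C:8]C(F)(F)F`, is an alkyne with the triple bond C6-C8. C6 bears a methyl ester group, attached through its carbonyl carbon, and C8 bears a trifluoromethyl group. The labels give the orientation: the carbon end of the nitrile oxide, C1, meets the ester-bearing C6, and its oxygen end, O5, meets the trifluoromethyl-bearing C8. Written with alternating bonds, the product has C1-N2 dropped to a double bond and C6-C8 dropped to a double bond. The product, `COC(=O)[c:6]1[c:1](-c2ccc([N+](=O)[O-])cc2)[n:2][o:5][c:8]1C(F)(F)F`, is an isoxazole: its new five-membered ring closes through C1-C6 and O5-C8, and the formal charges on N2 and O5 are gone. The aryl group now stands on ring atom C1, the ester group on ring atom C6 and the trifluoromethyl group on ring atom C8. The geometries come from B3LYP-D3(BJ)/def2-SVP; the barriers, electronic energies in the gas phase, count from the separated molecules. This step's barrier reads 14.8 kcal/mol at B3LYP/def2-SVP and 5.0 kcal/mol at B3LYP-D3(BJ)/def2-SVP, a move by -9.8 kcal/mol. Eight of ten of the 107 steps of its class computed alike show a move between -8.5 kcal/mol and -5.2 kcal/mol, with a median of -6.7 kcal/mol: this step lies under the lower end of that span. A next step of this class computed alike: its barrier at B3LYP/def2-SVP plus the class's median, give or take 1.8 kcal/mol, is what to expect at B3LYP-D3(BJ)/def2-SVP: it held in eight of ten or more of these steps. For this step the sum is 8.1 kcal/mol and the barrier at B3LYP-D3(BJ)/def2-SVP 5.0 kcal/mol: 3.1 kcal/mol apart, outside the allowance.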